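In `Fc1ccc([C:2]#[CH:5])cc1` the triple bond C2-C5 has two different ends: C2 carries the fluorophenyl group and C5 carries a hydrogen. In `[N-:8]=[N+:6]=[O:4]` the chain of three atoms also has two different ends: N8 is the terminal nitrogen with the formal negative charge, O4 is the oxygen, and N6 between them holds the formal positive charge.

Each end of the chain can bond to either end of the triple bond, and this gives two pairings. One path joins N8 to C2 and O4 to C5: `[N-:8]=[N+:6]=[O:4].Fc1ccc([C:2]#[CH:5])cc1>>Fc1ccc(-[c:2]2[n:8][n:6][o:4][cH:5]2)cc1`. The other joins O4 to C2 and N8 to C5: `[N-:8]=[N+:6]=[O:4].Fc1ccc([C:2]#[CH:5])cc1>>Fc1ccc(-[c:2]2[o:4][n:6][n:8][cH:5]2)cc1`. Each path closes a five-membered ring. In `Fc1ccc(-c2conn2)cc1` the carbon bearing the fluorophenyl group is bonded to nitrogen, and in `Fc1ccc(-c2cnno2)cc1` it is bonded to oxygen. The two paths share their starting structures and the atoms of the ring, and they differ in the pairing alone.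

Three questions stand open. How high is the barrier on each path? Does a gap separate the two? And how do the two transition states differ?

Start with the point that each path has to pass. On both paths the reacting atoms at the transition state form a ring of five atoms: N8, N6, O4, C5 and C2. How far have the bonds come by then? For what comes next, the bond orders are of Wiberg's kind, in the IAO basis and the charges are IAO charges, at B3LYP-D3(BJ)/def2-SVP. In the calculation, the transition state is early in both paths. Setting the paths side by side, the two paths are about the same in the mean share of their change in bond order that the two forming bonds have made and the charge on N8, all at the transition state.

Now the barriers, both counted from the same pair of molecules. As a convention, what follows is electronic energy at ωB97M-V/def2-TZVP on geometries from B3LYP-D3(BJ)/def2-SVP in the gas phase, with each barrier counted from the separated molecules, wherever nothing else is named. For the two paths, the barrier in electronic energy above the separated molecules at ωB97M-V/def2-TZVP//B3LYP-D3(BJ)/def2-SVP in the gas phase on the substituted carbon at oxygen path, 29.0 kcal/mol, and that on the substituted carbon at nitrogen path, 29.9 kcal/mol, are about the same. Put as a gap, the barrier in electronic energy above the separated molecules at ωB97M-V/def2-TZVP//B3LYP-D3(BJ)/def2-SVP in the gas phase of the substituted carbon at nitrogen path and that of the substituted carbon at oxygen path lie 0.9 kcal/mol apart, which counts as about the same. The substituted carbon at oxygen path and the substituted carbon at nitrogen path lie too close to name a winner.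

What then distinguishes the two transition states? Begin with the evenness of bond formation across each ring. The synchronicity at the transition state of the substituted carbon at nitrogen path, 0.92, is larger than that at the transition state of the substituted carbon at oxygen path, 0.79. Which new bond has come further on the path that joins N8 to C2? At the transition state of the substituted carbon at nitrogen path, N8-C2 and O4-C5 are about equally far along.

Next comes the charge, starting with the oxygen. The charge on O4 at the transition state of the substituted carbon at nitrogen path, -0.26 e, is more positive than that at the transition state of the substituted carbon at oxygen path, -0.29 e. The two ends of the former triple bond carry charges as well. The calculation places a charge of 0.02 e on C2 at the transition state of the substituted carbon at oxygen path and a charge of -0.20 e on C5. On the other path stand a charge of -0.03 e on C2 at the transition state of the substituted carbon at nitrogen path and a charge of -0.16 e on C5.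

What of the two rings once they are closed? The reaction energy in electronic energy between the separate, relaxed molecules of the two sides at ωB97M-V/def2-TZVP//B3LYP-D3(BJ)/def2-SVP in the gas phase on the substituted carbon at nitrogen path, -44.7 kcal/mol, is higher than that on the substituted carbon at oxygen path, -46.1 kcal/mol.

One further comparison of barriers remains. The barrier in electronic energy above the separated molecules at B3LYP-D3(BJ)/def2-SVP in the gas phase on the substituted carbon at oxygen path, 23.2 kcal/mol, is lower than that on the substituted carbon at nitrogen path, 24.4 kcal/mol.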